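The bonds to be made and broken stand in the labelled reaction `COC[N:8]=[N+:5]=[N-:1].FC(F)(F)Oc1ccc([C:3]#[N:7])cc1>>COC[n:8]1[n:5][n:1][n:7][c:3]1-c1ccc(OC(F)(F)F)cc1`: N8-C3 and N1-N7 form, and no pair of atoms bonded on the left ends up apart on the right. As drawn, from left to right, this step is a 1,3-dipolar cycloaddition of an organic azide to a cyano group. The left side holds two molecules. The first, `COC[N:8]=[N+:5]=[N-:1]`, is methoxymethyl azide, an open chain of three nitrogen atoms in the order N8, N5, N1. N8 is the nitrogen attached to carbon, N5 bears a formal plus charge and N1 a formal minus charge. The methylene carbon on N8 also bears the methoxy oxygen. The second, `[N:7]#[C:3]c1ccc(OC(F)(F)F)cc1`, is a benzonitrile with a trifluoromethoxy group para to the cyano group, and C3 and N7 are the carbon and nitrogen of that cyano group. The right side holds one molecule, `COC[n:8]1[n:5][n:1][n:7][c:3]1-c1ccc(OC(F)(F)F)cc1`, a tetrazole with no formal charges, whose ring of five atoms runs N8, N5, N1, N7, C3 and closes through N8-C3. N8-N5 and N5-N1, drawn double on the left, and C3-N7, drawn triple, stand as ring bonds on the right. In the product, N8 carries the methoxymethyl group and C3 carries the benzene ring, whose trifluoromethoxy group lies para to the tetrazole. These two substituents therefore sit on neighbouring ring atoms, while N5, N1 and N7 carry no substituent. Geometries, harmonic frequencies and energies are all computed at B3LYP-D3(BJ)/def2-SVP in the gas phase; each reaction energy is the difference between the separate, relaxed molecules of the two sides: what the product side has, less what the reactant side has; the class is one in which two molecules become one; the free energies refer to 298.15 K and to ideal gases at 1 atm each; by the entropy term is meant minus the temperature times the step's change of entropy: plus where entropy falls, minus where it rises. The electronic reaction energy of this step, -34.4 kcal/mol, becomes -15.8 kcal/mol in free energy: the correction amounts to +18.6 kcal/mol. Two molecules end as one, so free motion has turned into vibration: the entropy term alone comes to +15.6 kcal/mol; what is left of the correction, +3.0 kcal/mol, is zero-point energy and thermal enthalpy. Over all 30,148 computed steps in which two molecules become one, whatever their class, none larger than 28 non-hydrogen atoms, +18.1 kcal/mol is the median correction, and from +16.0 kcal/mol to +19.8 kcal/mol lie four in five; a step of an unknown class can go by the rule by the count of molecules: add 18.1 kcal/mol to its electronic reaction energy, with a margin of 2.1 kcal/mol. That count is mostly of cycloadditions, though, and a whole class of any kind can lie outside its margin, often at about 15 kcal/mol. In this one class 31 steps are counted: median correction +17.5 kcal/mol, four fifths of them between +16.9 kcal/mol and +18.2 kcal/mol; this step's own correction lies over that range. To estimate the reaction energy in free energy of a further step of this class, add 17.5 kcal/mol to its electronic reaction energy and allow a margin of 0.7 kcal/mol, which is that range's greatest distance from the median and holds at least four in five of the counted corrections; the two margins come from how far the corrections scatter; the error of the level itself is in neither. For this step the count of molecules alone leads to -16.3 kcal/mol, the calculation to -15.8 kcal/mol: a gap of 0.5 kcal/mol, inside the count's margin of 2.1 kcal/mol. The class's rule yields -34.4 kcal/mol plus 17.5 kcal/mol, that is -16.9 kcal/mol, and leaves 1.1 kcal/mol to the computed -15.8 kcal/mol: outside the class's margin of 0.7 kcal/mol; of the two the rule by the count of molecules lands nearer.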